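What did the forecaster think first on seeing `[CH:7]#[N+:4][CH2-:2].Fc1c(F)c(F)c(C[C:3]#[CH:9])c(F)c1F>>Fc1c(F)c(F)c(C[C:3]2=[CH:9][CH:7]=[N:4][CH2:2]2)c(F)c1F`? It reasoned that C2 should carry most of the nucleophilic character of the left-hand molecule, a premise that is probably mistaken, since the more nucleophilic end of a simple nitrile ylide is usually the nitrile carbon, here C7.

The step drawn here, read from left to right, is a 1,3-dipolar cycloaddition of a nitrile ylide to an alkyne. Partner A is `[CH:7]#[N+:4][CH2-:2]`, which bears C2, N4 and C7, and partner B is `[CH:9]#[C:3]Cc1c(F)c(F)c(F)c(F)c1F`, which bears C3 and C9. You can read the rest straight off the drawing. Two bonds form, C7-C9 and C2-C3. The triple bond between C3 and C9 is drawn as a double bond in the product, and so is the triple bond between N4 and C7. The product carries a five-membered ring. A methylene group on C3 links it to a benzene ring with five fluorine atoms.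

So what should partner A bring to the step? The forecaster reasoned that it should be highly reactive, because its bending should cost little and its frontier orbital should lie high. And partner B? The forecaster assumed that the methylene group should insulate the triple bond from the fluorinated ring. It expected a mild inductive pull from that ring, and it reasoned that C3 should be the more electrophilic carbon of the triple bond.

How high should the climb be from the complex of the two partners? The forecaster concluded that a strong interaction from early on should keep that barrier down. Where should the two forming bonds stand at the saddle point? The forecaster expected C2-C3 to be the shorter of them. It reasoned that C2, which it had taken for the nucleophilic end, should bond at the electrophilic C3 and that C7-C9 should lag. And the saddle point as a whole? The forecaster judged that it should come early, because the step should be strongly exergonic and partner A should be highly reactive.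

Now turn to the calculation, and first to its terms: here the level is ωB97M-V/def2-TZVP//B3LYP-D3(BJ)/def2-SVP in the gas phase, energies are told in free energy (harmonic, 1 atm) and a barrier is measured from the complex of the two partners, save where something else is named. You are looking for a saddle point, and the optimised structure has a single imaginary frequency of 400i cm-1.

How high does it stand? The first figure to meet is a 6.2 kcal/mol barrier at B3LYP-D3(BJ)/def2-SVP in the gas phase, in electronic energy, above the separated molecules. The second figure is a 15.7 kcal/mol barrier at ωB97M-V/def2-TZVP//B3LYP-D3(BJ)/def2-SVP in the gas phase, in free energy (harmonic, 1 atm), above the complex of the two partners. The blind forecast of 13.0 kcal/mol for the barrier in free energy (harmonic, 1 atm) above the complex of the two partners at ωB97M-V/def2-TZVP//B3LYP-D3(BJ)/def2-SVP in the gas phase lies 2.7 kcal/mol under the calculated value. And the step from end to end? It comes to a -83.4 kcal/mol reaction energy at ωB97M-V/def2-TZVP//B3LYP-D3(BJ)/def2-SVP in the gas phase, in free energy (harmonic, 1 atm), between the minima at the two ends of the path.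

What does it cost to distort the two partners? The electronic distortion energy of partner A at B3LYP-D3(BJ)/def2-SVP in the gas phase, 9.9 kcal/mol, is larger than that of partner B, 6.8 kcal/mol. Against that cost stands an electronic interaction energy of -10.4 kcal/mol between the two distorted partners at the transition state at B3LYP-D3(BJ)/def2-SVP in the gas phase. How do the frontier orbitals line up? The gap from the HOMO of partner B to the LUMO of partner A at B3LYP-D3(BJ)/def2-SVP, 6.8 eV, is larger than the gap from the HOMO of partner A to the LUMO of partner B at B3LYP-D3(BJ)/def2-SVP, 4.7 eV.

Charge comes next. For charges and bond orders, bond orders are Wiberg bond orders in the IAO basis and charges are IAO charges, at B3LYP-D3(BJ)/def2-SVP. Partner A has given up 0.10 e of charge at the transition state, and partner B has taken up 0.10 e of charge at the transition state.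

Now the forming bonds at the saddle point. Read the first one off the structure and you have C7-C9 at 2.43 Å at the transition state. The forecast of 2.50 Å for C7-C9 is 0.07 Å longer than the calculated value and counts as a hit. For the other forming bond the structure has C2-C3 at 2.48 Å. The forecast of 2.30 Å for C2-C3 is 0.18 Å shorter than the calculated value. The ring of the product has C7-C9 at 1.47 Å at the product end of the path and C2-C3 at 1.51 Å.

How far have those bonds come by the saddle point? You can read it from a C7-C9 bond order of 0.23 at the transition state and a C2-C3 bond order of 0.20. Alongside them the calculation has a C9-C3 bond order of 2.64 and an N4-C2 bond order of 1.47. In terms of progress, C7-C9 has made 19% of its change in bond order, and C2-C3 has made 20% of its change in bond order. On average the two forming bonds stand at 20% of their change in bond order. C2-C3 and C7-C9 are about equally far along at the transition state, and the structure has a synchronicity of 0.98 at the transition state. Along the path C2-C3 and C7-C9 change together.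

Is this saddle point early or late? The blind forecast that the transition state would be early holds: the saddle point is early.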